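`[CuH:1]<-1(<-[CH2:4]=[CH:2]1CO[C@@H](C)C1=CC(C)(C)Nc2ccc(-c3c(OC)cccc3)cc21)<-[C]1N(C=CN1c1c(C)cccc1C)c1c(C)cccc1C`

Start with the organic partner: an allyl ether whose terminal alkene, C2 and C4, sits on Cu1. Here is the step you will walk through.

`[CuH:1]<-1(<-[CH2:4]=[CH:2]1CO[C@@H](C)C1=CC(C)(C)Nc2ccc(-c3c(OC)cccc3)cc21)<-[C]1N(C=CN1c1c(C)cccc1C)c1c(C)cccc1C>>[Cu:1]([CH2:4][CH2:2]CO[C@@H](C)C1=CC(C)(C)Nc2c1cc(-c1c(OC)cccc1)cc2)<-[C]1N(C=CN1c1c(cccc1C)C)c1c(C)cccc1C`

How do you read the left side of this drawing? Arrows mark atoms through which ligands lend electrons to the metal, and neighbouring carbons with arrows are held side-on as one unit. What else sits on the metal? The ligands of Cu1 at the start include a dixylyl imidazolylidene carbene. H1 is bonded to Cu1 as well, and C2 carries the ether chain. Beyond the ether oxygen you find a carbon with a methyl group, and that carbon leads to a fused bicyclic amine bearing a methoxyphenyl group.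

Which atoms move? In the drawing C2-H1 forms, and Cu1-H1 and Cu1-C2 break. What happens here is the shift of a hydride from copper to the inner carbon of a bound alkene. On the right side of the drawing, the former H1 sits on C2, Cu1 sits on C4, and C2-C4 is a single bond. The carbene stays on Cu1, and the ether chain stays on C2.

Now look at what the drawing leaves open. Which way round does the hydrogen add? The drawing set the direction of addition, the calculation did not find it, and the direction with Cu1 on C2 is not part of this account. Does another part of the molecule take part? No other reactive group of the molecule was tested. The neural network potential OrbMol v2 produced energies and structures; the potential was trained to reproduce ωB97M-V/def2-TZVPD, and a small network, taught at that level on copper hydride insertions that leave copper on the inner carbon and on like steps at other metals, but on none that leave copper on the end carbon, corrected both geometries and energies. Which spin state do the electrons take? The complex was computed as a singlet throughout.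

Now follow the shape, beginning with the hydrogen on the move. Before the step Cu1-H1 is 1.54 Å, at the transition state 1.59 Å. What about the bond from the metal to C2? Before the step Cu1-C2 is 2.01 Å, at the saddle point 2.03 Å. And the bond being made? C2-H1 is 1.60 Å at the saddle. What does the alkene do meanwhile? C2-C4 is 1.39 Å before the step and 1.45 Å at the saddle. What about the last of the three points, after the step? No bond lengths are quoted for the end, as too few were checked.

Finally, turn to the energies. Gas-phase electronic energy is meant, counted from the starting form. How much must you climb? The saddle point stands at a barrier of 11.9 kcal/mol. The path was traced from a single initial conformer. Where do you land? The step ends 20.7 kcal/mol below its start. One last point for you to carry away. Electronic energies contain no zero-point energy, while a hydrogen moves in this step.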